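We begin at the board with what the forecaster could see and what it could not: the structures and the bonds that change, and no number of the calculation. Let us write the step out in full: `Fc1c(F)c(F)c([C:2]([O:4][CH2:9][CH:7]=[CH2:1])=[CH2:3])c(F)c1F>>Fc1c(F)c(F)c([C:2](=[O:4])[CH2:3][CH2:1][CH:7]=[CH2:9])c(F)c1F`. We read the left side slowly. C2 carries the pentafluorophenyl group and O4, and C2 is double-bonded to C3. O4 holds the allyl chain through C9, C9 is joined to C7, and C7 is double-bonded to C1. Going across the arrow, C3-C1 forms and O4-C9 breaks. C2-O4 rises to a double bond and C9-C7 rises to a double bond, while C3-C2 drops to a single bond and C7-C1 drops to a single bond. As drawn, from left to right, this step is a Claisen-type [3,3]-sigmatropic rearrangement of an allyl vinyl or allyl aryl ether, sulfide or amine. At the transition state we are asked about, the six atoms O4, C2, C3, C1, C7 and C9 form a ring in a boat arrangement.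

Now we follow the forecaster. The forecaster reasoned that the boat would pay for eclipsed allylic fragments and worse orbital alignment than a chair. It reasoned that the pentafluorophenyl group should stabilise partial negative charge on the oxygen side and should lower the barrier somewhat. The forecaster argued that an ether oxygen becoming a carbonyl would make the step strongly exothermic. It expected the breaking carbon-oxygen bond to be considerably stretched at the transition state, and it expected the forming carbon-carbon bond to be still long. It concluded that the transition state should be called central, since bond breaking would be well along and bond making only moderately so. The forecaster guessed one value for the barrier and one for each of those two distances.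

Now we turn to the calculation. One convention comes before any energy: unless something else is named, barriers are counted from the reactant at its lowest located minimum and given in electronic energy, in the gas phase, at ωB97M-V/def2-TZVP//B3LYP-D3(BJ)/def2-SVP. We take both ends of the path first, and the step has a -19.8 kcal/mol reaction energy at ωB97M-V/def2-TZVP//B3LYP-D3(BJ)/def2-SVP in the gas phase, in electronic energy, between the reactant and the product, each at its lowest located minimum. How far does a surrounding medium move the climb? At B3LYP-D3(BJ)/def2-SVP, in electronic energy, a conductor-like polarizable continuum model of acetonitrile in place of the gas phase lowers the barrier, counted from the reactant at its lowest located minimum, by 1.1 kcal/mol. At B3LYP-D3(BJ)/def2-SVP, in electronic energy, a conductor-like polarizable continuum model of toluene in place of the gas phase moves the barrier, counted from the reactant at its lowest located minimum, by 0.6 kcal/mol: the two values count as about the same. And how high is the climb across the methods? On the geometries optimised at B3LYP-D3(BJ)/def2-SVP, the saddle point's and those of the minima on both sides, the barrier in electronic energy above the reactant at its lowest located minimum in the gas phase comes to 27.4 kcal/mol at B3LYP-D3(BJ)/def2-SVP, 26.7 kcal/mol at B3LYP-D3(BJ)/def2-TZVP, 33.9 kcal/mol at M06-2X/6-311+G(d,p), 34.9 kcal/mol at M06-2X/def2-TZVP and 33.9 kcal/mol at ωB97M-V/def2-TZVP. The blind forecast of 31.0 kcal/mol for the barrier in electronic energy above the reactant at its lowest located minimum at ωB97M-V/def2-TZVP//B3LYP-D3(BJ)/def2-SVP in the gas phase came out 2.9 kcal/mol too low.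

Next we go to the two distances on the board. The new carbon-carbon bond has C3-C1 at 1.53 Å at the product end of the path and C3-C1 at 2.40 Å at the transition state. The forecast of 2.30 Å for C3-C1 came out 0.10 Å too short, which counts as a hit. For the breaking carbon-oxygen bond the calculation has O4-C9 at 1.42 Å at the reactant end of the path and O4-C9 at 1.96 Å at the transition state. The forecast of 1.98 Å for O4-C9 came out 0.02 Å too long, which counts as a hit.

How far has each bond come at the top of the climb? We need a scale for that: bond orders are Wiberg bond orders in the IAO basis and charges are IAO charges, at B3LYP-D3(BJ)/def2-SVP. The two bonds we have been watching carry C3-C1 with a bond order of 0.30 at the transition state and O4-C9 with a bond order of 0.40. Elsewhere in the ring stand C2-O4 with a bond order of 1.38 and C9-C7 with a bond order of 1.40. Beside them we write C3-C2 with a bond order of 1.48 and C7-C1 with a bond order of 1.55. On the scale of each bond's own change, C3-C1 stands at 30% of its change in bond order, and O4-C9 stands at 57% of its change in bond order. O4-C9 is further along than C3-C1 at the transition state. On average the two forming and breaking bonds stand at 43% of their change in bond order at the transition state. The blind forecast that the transition state would be central holds: the saddle point is central.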